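`F[c:9]1nc[cH:7][n:6][n:2]1.C[Si](C)(C)C[C:3]#[CH:5]`

Four bonds are on the board, and we start with them: C9-C3 and C7-C5 form, C9-N2 and N6-C7 break, in the step `F[c:9]1nc[cH:7][n:6][n:2]1.C[Si](C)(C)C[C:3]#[CH:5]>>C[Si](C)(C)C[c:3]1[c:9](F)nc[cH:7][cH:5]1.[N:6]#[N:2]`. Let us read the drawing slowly. The ring of `F[c:9]1nc[cH:7][n:6][n:2]1` has six atoms. C9 bears the fluorine, C9 and N2 are bonded, N2 and N6 are bonded, and N6 and C7 are bonded. In `[CH:5]#[C:3]C[Si](C)(C)C` the triple bond joins C3 and C5, and C3 bears the methylene group that carries the silicon. The alkyne end C5 carries a hydrogen, and C7 carries a hydrogen too. C3 goes onto C9 and C5 goes onto C7, and N2 and N6 leave as `[N:6]#[N:2]`. What stays is the new ring of `C[Si](C)(C)C[c:3]1[cH:5][cH:7]cn[c:9]1F`, with C3 and C5 in the places of N2 and N6, and with the fluorine still on C9. That makes two new carbon-carbon bonds and one molecule of dinitrogen from one ring and one alkyne.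

The step drawn here, read from left to right, is a Diels-Alder reaction of a triazine or pyridazine with an alkyne in which dinitrogen leaves in the same kinetic step. From the saddle point the path followed at this level leads down to the aromatic ring and dinitrogen and passes the bicyclic adduct's geometry without stopping at a minimum.

Now the numbers can come onto the board, and we fix their terms: unless something else is named, barriers are counted from the complex of the two partners and given in electronic energy, in the gas phase, at B3LYP-D3(BJ)/def2-SVP. Along with that, bond orders are Wiberg bond orders in the IAO basis.

Where does the transition state lie? 18% of the stretch of the path in which the bonds change lies before the transition state. At the transition state the four forming and breaking bonds stand, on average, at 20% of their change in bond order; under 40% counts as early and over 60% as late, so it is early; the per cent of the stretch measures something else, the place on the way. We turn to C7 and C9, the ring carbons that take the new bonds, where the point at 18% of the stretch of the path in which the bonds change has an electronic energy at B3LYP-D3(BJ)/def2-SVP in the gas phase of 24.4 kcal/mol above the complex of the two partners, with 2.28 Å for C9-C3 (bond order 0.28), 2.06 Å for C7-C5 (0.40), 1.37 Å for C9-N2 (1.24), 1.39 Å for N6-C7 (1.24). Which has come further at the transition state, C7-C5 or C9-N2? At the transition state, C9-N2 is less advanced than C7-C5. And N6-C7 beside C9-N2? At the transition state, N6-C7 and C9-N2 are about equally far along.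

How high is the barrier? The calculation finds a barrier that comes to 24.4 kcal/mol above the complex of the two partners, in electronic energy at B3LYP-D3(BJ)/def2-SVP in the gas phase. Right beside it stands a barrier that comes to 27.2 kcal/mol above the complex of the two partners, in electronic energy at ωB97M-V/def2-TZVP//B3LYP-D3(BJ)/def2-SVP in the gas phase.

Do the four bonds change together or one after the other? Along the path C7-C5 changes before C9-N2, and along the path C9-C3 changes before N6-C7. Along the path C9-C3 changes before C9-N2, and along the path N6-C7 lags behind C7-C5. Along the path N6-C7 and C9-N2 change together. How do C9-C3 and C7-C5 stand on the scale of the stretch? C9-C3 has made half of its change by 36% of the stretch of the path in which the bonds change, and C7-C5 has made half of its change by 30% of that stretch. And C9-N2 and N6-C7? C9-N2 has made half of its change by 66% of that stretch, and N6-C7 has made half of its change by 65% of that stretch. The path runs in two stages through a single transition state, with no minimum between them.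

We look at N2 and N6 once more, the two atoms bound for `[N:6]#[N:2]`, where the point at 99% of the stretch of the path in which the bonds change has an electronic energy at B3LYP-D3(BJ)/def2-SVP in the gas phase of 65.2 kcal/mol below the complex of the two partners, with 1.42 Å for C9-C3 (bond order 1.24), 1.41 Å for C7-C5 (1.36), 2.23 Å for C9-N2 (0.10), 2.31 Å for N6-C7 (0.09). From the point at 99% of that stretch the energy has 31.0 kcal/mol yet to fall to the minimum at the product end of the path. For the step as a whole, the calculation gives a -96.2 kcal/mol reaction energy between the minima at the two ends of the path, in electronic energy at B3LYP-D3(BJ)/def2-SVP in the gas phase.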